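Which groups sit on the reacting atoms of `Clc1ccccc1[C:4]#[N+:8][O-:3].FC(F)(F)[C:6]#[CH:9]>>FC(F)(F)[c:6]1[o:3][n:8][c:4](-c2ccccc2Cl)[cH:9]1`? C4 carries an ortho-chlorophenyl ring and is triply bonded to N8, and N8, with its positive charge, holds O3, with its negative one. On the other partner C6 carries the trifluoromethyl group, C9 carries a hydrogen, and the two are triply bonded to each other. Two bonds form, C4-C9 and O3-C6, and the product holds a ring of five atoms: C4, C9, C6, O3 and N8. The step drawn here, read from left to right, is a 1,3-dipolar cycloaddition of a nitrile oxide to an alkyne.

From the structures one would expect the trifluoromethyl group to lower the alkyne's empty orbital and to make the alkyne the electrophilic partner. The forecaster reasoned that the dipole would be relatively unstable. The forecaster thought the ortho-chlorophenyl group would stabilise the dipole slightly and raise the barrier a little. For the end of the path, the forecaster argued that two pi bonds would be traded for two sigma bonds. The product should also gain from full conjugation of the aryl substituent.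

What has to be known first? The height of the saddle point, and a height needs a convention. Unless the sentence names something else, read every energy as electronic energy at ωB97M-V/def2-TZVP on geometries from B3LYP-D3(BJ)/def2-SVP in the gas phase and every barrier as measured from the separated molecules. On that footing the saddle point carries a 13.1 kcal/mol barrier at ωB97M-V/def2-TZVP//B3LYP-D3(BJ)/def2-SVP in the gas phase, in electronic energy, above the separated molecules. The blind forecast of 11.0 kcal/mol for the barrier in electronic energy above the separated molecules at ωB97M-V/def2-TZVP//B3LYP-D3(BJ)/def2-SVP in the gas phase came out 2.1 kcal/mol too low.

But counted from what? The reactant end of the path is a minimum of its own, the complex of the two partners. The same saddle point carries a 16.2 kcal/mol barrier at ωB97M-V/def2-TZVP//B3LYP-D3(BJ)/def2-SVP in the gas phase, in electronic energy, above the complex of the two partners. How far apart do the two zeros lie? Counted from the complex of the two partners the barrier in electronic energy at B3LYP-D3(BJ)/def2-SVP in the gas phase is 5.2 kcal/mol higher than counted from the separated molecules. One caution: in a basis of this size each partner borrows the other's basis functions once the two are close, which lowers the complex and the transition state by a few kcal/mol against the separated molecules (basis-set superposition).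

What does the height owe to the method? Hold the structures still and change only the energy evaluation. Keeping the structures of the saddle point and of the minima on both sides as B3LYP-D3(BJ)/def2-SVP gave them, the barrier in electronic energy above the separated molecules in the gas phase is 9.4 kcal/mol at B3LYP-D3(BJ)/def2-SVP, 13.4 kcal/mol at B3LYP/6-31G(d), 16.1 kcal/mol at M06-2X/def2-TZVP, 11.4 kcal/mol at PBE0-D3(BJ)/def2-TZVP and 13.1 kcal/mol at ωB97M-V/def2-TZVP. How far does each move from the level that supplied the geometries? From B3LYP-D3(BJ)/def2-SVP to M06-2X/def2-TZVP//B3LYP-D3(BJ)/def2-SVP the barrier, counted from the separated molecules, rises by 6.7 kcal/mol; both barriers are in electronic energy in the gas phase. The next comparison runs the same way: from B3LYP-D3(BJ)/def2-SVP to B3LYP/6-31G(d)//B3LYP-D3(BJ)/def2-SVP the barrier, counted from the separated molecules, rises by 4.0 kcal/mol; both barriers are in electronic energy in the gas phase. A third comparison remains: from B3LYP-D3(BJ)/def2-SVP to PBE0-D3(BJ)/def2-TZVP//B3LYP-D3(BJ)/def2-SVP the barrier, counted from the separated molecules, rises by 2.0 kcal/mol; both barriers are in electronic energy in the gas phase.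

And what does a surrounding solvent do to the height? The barrier, counted from the separated molecules, moves by 0.6 kcal/mol on the way from the gas phase into a conductor-like polarizable continuum model of acetonitrile, at B3LYP-D3(BJ)/def2-SVP, in electronic energy: the two values count as about the same. With the second model of that solvent, the barrier, counted from the separated molecules, moves by 0.0 kcal/mol on the way from the gas phase into the SMD (solvation model based on density) continuum model of acetonitrile, at B3LYP-D3(BJ)/def2-SVP, in electronic energy: the two values count as about the same. Toluene comes next: the barrier, counted from the separated molecules, moves by 0.4 kcal/mol on the way from the gas phase into a conductor-like polarizable continuum model of toluene, at B3LYP-D3(BJ)/def2-SVP, in electronic energy: the two values count as about the same. Its second model completes the comparison: the barrier, counted from the separated molecules, moves by 0.6 kcal/mol on the way from the gas phase into the SMD (solvation model based on density) continuum model of toluene, at B3LYP-D3(BJ)/def2-SVP, in electronic energy: the two values count as about the same.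

Where does the step lead? The path ends with a reaction energy of -80.5 kcal/mol at ωB97M-V/def2-TZVP//B3LYP-D3(BJ)/def2-SVP in the gas phase, in electronic energy, between the minima at the two ends of the path. The calculation also has a reaction energy of -74.1 kcal/mol at B3LYP-D3(BJ)/def2-SVP in the gas phase, in electronic energy, between the minima at the two ends of the path. The step carries a reaction energy of -85.8 kcal/mol at ωB97M-V/def2-TZVP//B3LYP-D3(BJ)/def2-SVP in the gas phase, in electronic energy, between the separate, relaxed molecules of the two sides. The blind forecast of -65.0 kcal/mol for the reaction energy in electronic energy between the separate, relaxed molecules of the two sides at ωB97M-V/def2-TZVP//B3LYP-D3(BJ)/def2-SVP in the gas phase came out 20.8 kcal/mol too high.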